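`NC[N:4]=[C:2]=O.N=[CH2:3]`

The ring of four atoms in which the bonds change at the saddle point, C2, C3, H3 and N4, belongs to this reaction: `NC[N:4]=[C:2]=O.N=[CH2:3]>>[H]/N=[CH:3]\[C:2](=O)[NH:4]CN`. What changes in this step is this: a carbon-carbon bond forms, a hydrogen-nitrogen bond forms, a carbon-hydrogen bond breaks and a carbon-nitrogen double bond becomes a single bond; the class of this step holds steps that start from two molecules, taken from a public data set and computed anew, that share one pattern of such changes with it. The sorting looks at the changing bonds and at which of them share an atom, at nothing beyond in the molecules; the members hold up to 10 non-hydrogen atoms. Two of these atoms, N4 and C2, come from the isocyanate, and the other two, C3 and H3, come from methanimine. In the isocyanate, N4 carries an aminomethyl group, a methylene carbon that ends in an amino group with two hydrogens, and N4 is doubly bonded to C2. C2 bears no hydrogen, and its second double bond runs to oxygen. In methanimine, C3 carries two hydrogens, H3 among them, and a double bond to a nitrogen that bears one hydrogen. All species are drawn neutral. C3 and C2 become bonded as C2-C3 forms, and this link joins the two molecules into one. H3 passes from carbon to nitrogen in the same step: C3-H3 breaks and N4-H3 forms. N4-C2 drops to a single bond. The product is an amide with a new carbon-carbon bond at its carbonyl group: C2 now bears C3, N4 bears the former H3 beside the aminomethyl group, and C3 bears C2 in place of H3, which leaves it the carbon of an imine with one hydrogen. In this class two molecules meet at the saddle point; level, geometries and harmonic frequencies: B3LYP-D3(BJ)/def2-SVP; ideal gases, 298.15 K, 1 atm each; barriers count from the separated molecules. A free energy of activation holds more than the electronic barrier: the changes in zero-point energy and thermal enthalpy, and the entropy change times minus the temperature. The electronic barrier of this step, 62.1 kcal/mol, becomes 72.4 kcal/mol in free energy: the correction amounts to +10.3 kcal/mol. The entropy term alone comes to +12.9 kcal/mol: at the saddle point two molecules move as one unit, and free motion has turned into vibration. Over 75 counted steps of the class: a median correction of +9.0 kcal/mol, +7.4 kcal/mol to +11.2 kcal/mol for four in five; this step's correction lies inside that range. The rule to carry over: electronic barrier plus 9.0 kcal/mol gives the barrier in free energy, within 2.2 kcal/mol for at least four in five counted steps. For this step the sum is 71.1 kcal/mol, the computed barrier 72.4 kcal/mol: a gap of 1.3 kcal/mol, inside the margin.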